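Which bonds have to be made and which broken in `Br/[CH:9]=[CH:5]/[CH:6]=[CH2:2].Clc1ccccc1[CH:3]=[O:7]>>Clc1ccccc1[C@H:3]1[CH2:2][CH:6]=[CH:5][C@@H:9](Br)[O:7]1`? C2-C3 forms and C9-O7 forms. No atom leaves, and no bond is drawn as lost outright. C3-O7 drops to a single bond, C2-C6 drops to a single bond, C5-C9 drops to a single bond, and C6-C5 rises to a double bond. C3, C2, C6, C5, C9 and O7 close a six-membered ring, with bromine on C9 and the chlorophenyl ring on C3. The step drawn here, read from left to right, is a hetero-Diels-Alder reaction of a diene with a heterodienophile.

What has to be known before anyone quotes a barrier for this step? Its level, to begin with. The saddle point and the minima on both sides were optimised at B3LYP-D3(BJ)/def2-SVP, and every other level is a single point on those geometries. At the saddle point the reacting atoms form a ring of six atoms, and the shape is endo. For the energies, the setting, unless another is named: electronic energy, B3LYP-D3(BJ)/def2-SVP, the gas phase, with a barrier measured from the separated molecules. How high is this barrier at each level? How far does each level stand from the reference?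

The differences come ahead of the barriers themselves. What does B3LYP/6-31G(d) do on those structures? With B3LYP-D3(BJ)/def2-SVP as the reference, B3LYP/6-31G(d)//B3LYP-D3(BJ)/def2-SVP gives a barrier, counted from the separated molecules, that is 10.5 kcal/mol higher, in electronic energy in the gas phase. A sceptic asks the same of each further level in turn. What of B3LYP-D3(BJ)/def2-TZVP? With B3LYP-D3(BJ)/def2-SVP as the reference, B3LYP-D3(BJ)/def2-TZVP//B3LYP-D3(BJ)/def2-SVP gives a barrier, counted from the separated molecules, that is 3.7 kcal/mol higher, in electronic energy in the gas phase. Then comes another functional's name: what does M06-2X/6-31G(d) do? With B3LYP-D3(BJ)/def2-SVP as the reference, M06-2X/6-31G(d)//B3LYP-D3(BJ)/def2-SVP gives a barrier, counted from the separated molecules, that is 1.7 kcal/mol higher, in electronic energy in the gas phase. Two levels remain, and each gets the same question. What of ωB97X-D/def2-SVP? With B3LYP-D3(BJ)/def2-SVP as the reference, ωB97X-D/def2-SVP//B3LYP-D3(BJ)/def2-SVP gives a barrier, counted from the separated molecules, that is 3.3 kcal/mol higher, in electronic energy in the gas phase. And what of ωB97X-D/def2-TZVP? With B3LYP-D3(BJ)/def2-SVP as the reference, ωB97X-D/def2-TZVP//B3LYP-D3(BJ)/def2-SVP gives a barrier, counted from the separated molecules, that is 6.6 kcal/mol higher, in electronic energy in the gas phase.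

A shift is a difference, and a reader who quotes a barrier needs the barrier itself. What does each level give, in the same order, with the reference at the head? Level after level on the same structures (the saddle point and the minima on both sides, from B3LYP-D3(BJ)/def2-SVP), the barrier in electronic energy above the separated molecules in the gas phase reads 17.8 kcal/mol at B3LYP-D3(BJ)/def2-SVP, 28.3 kcal/mol at B3LYP/6-31G(d), 21.5 kcal/mol at B3LYP-D3(BJ)/def2-TZVP, 19.5 kcal/mol at M06-2X/6-31G(d), 21.1 kcal/mol at ωB97X-D/def2-SVP and 24.4 kcal/mol at ωB97X-D/def2-TZVP.

One more thing has to be known: what each level says of the two ends of the path, with the separated reactants on one side and the ring product on the other. The reference level opens the series with a reaction energy of -27.7 kcal/mol in electronic energy between the separate, relaxed molecules of the two sides at B3LYP-D3(BJ)/def2-SVP in the gas phase. Next in the same order stands a reaction energy of -18.7 kcal/mol in electronic energy between the separate, relaxed molecules of the two sides at B3LYP/6-31G(d)//B3LYP-D3(BJ)/def2-SVP in the gas phase. The level after that brings a reaction energy of -21.2 kcal/mol in electronic energy between the separate, relaxed molecules of the two sides at B3LYP-D3(BJ)/def2-TZVP//B3LYP-D3(BJ)/def2-SVP in the gas phase. Then the calculation has a reaction energy of -32.7 kcal/mol in electronic energy between the separate, relaxed molecules of the two sides at M06-2X/6-31G(d)//B3LYP-D3(BJ)/def2-SVP in the gas phase. The series goes on with a reaction energy of -31.6 kcal/mol in electronic energy between the separate, relaxed molecules of the two sides at ωB97X-D/def2-SVP//B3LYP-D3(BJ)/def2-SVP in the gas phase. It closes with a reaction energy of -25.4 kcal/mol in electronic energy between the separate, relaxed molecules of the two sides at ωB97X-D/def2-TZVP//B3LYP-D3(BJ)/def2-SVP in the gas phase.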